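Bonds to make and break, read off `COCC[C:1]#[CH:2].C[S:9][OH:5]>>COCC/[CH:1]=[CH:2]/[S@:9](C)=[O:5]`: C1-H5 and C2-S9 form, and O5-H5 breaks. The step drawn here, read from left to right, is a syn addition of a sulfenic acid to an alkyne over five centres, giving the vinyl sulfoxide. Note to self, start with the left side, which has two molecules. The alkyne `[CH:2]#[C:1]CCOC` is terminal: C2 is the end carbon and carries its own hydrogen, while C1 carries a methoxyethyl chain. Its partner `C[S:9][OH:5]` is methanesulfenic acid, with a methyl group on S9 and H5 on O5. The right side has one molecule, the vinyl sulfoxide `COCC/[CH:1]=[CH:2]/[S@:9](C)=[O:5]`. Of the two alkyne carbons, the terminal one takes sulfur and the one with the chain takes H5. C1-C2, a triple bond in the alkyne, is drawn as a double bond in the product. The sulfur-oxygen link is drawn single in the acid and double in the sulfoxide. Across the new double bond the drawing puts the chain and S9 trans, with H5 and S9 cis. S9 is drawn as a stereocentre with a defined configuration. The geometries, the harmonic frequencies and the energies all come from one level, B3LYP-D3(BJ)/def2-SVP in the gas phase; the class is one in which two molecules become one; each reaction energy is the difference between the separate, relaxed molecules of the two sides: what the product side has, less what the reactant side has. This step's reaction energy: -25.5 kcal/mol in electronic energy, -22.5 kcal/mol with zero-point energy; the correction is +3.0 kcal/mol. The correction is a change in zero-point energy, the energy that every vibration keeps even at absolute zero: one molecule made from two has more vibrations than the two had together. Over 22,029 computed steps of every class in which two molecules become one (up to 28 non-hydrogen atoms), the median of the corrections is +4.5 kcal/mol and four in five fall between +3.4 kcal/mol and +5.6 kcal/mol; for a similar step of a class not counted here: add 4.5 kcal/mol to its electronic reaction energy; margin 1.1 kcal/mol. That margin comes from the classes counted, most of them cycloadditions, and holds less often outside them. In this class by itself 289 steps are counted: a median correction of +2.9 kcal/mol, with four in five from +2.7 kcal/mol to +3.1 kcal/mol; this step lies inside that range. To estimate the reaction energy with zero-point energy of a further step of this class, add 2.9 kcal/mol to its electronic reaction energy and allow 0.2 kcal/mol, as far as that range reaches from the median; a margin here is on the correction alone, not on the reaction energy's own accuracy. Here the rule by the count of molecules yields -21.0 kcal/mol and the calculation -22.5 kcal/mol: a gap of 1.5 kcal/mol, outside that rule's margin of 1.1 kcal/mol. By the class's rule the estimate is -25.5 kcal/mol plus 2.9 kcal/mol, or -22.6 kcal/mol: a gap of 0.1 kcal/mol to the computed -22.5 kcal/mol, inside that rule's margin of 0.2 kcal/mol; of the two the class's rule lands nearer.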